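Student: How do I get a first number for the barrier of this ring opening before anything is computed for the molecule itself, and how good does that number turn out to be?

Tutor: Begin with the drawing. The reactant is `C[CH:7]1[C:9](=O)[NH:4][CH:2]1N`, a ring of four atoms: C7, C9, N4 and C2. C9 carries an oxygen by a double bond, C7 carries a methyl group, and C2 carries an amino group outside the ring. The products are `[H]/[N:4]=[CH:2]/N` and `C[CH:7]=[C:9]=O`. C2 and N4 stay with one product, C7 and C9 with the other. So two ring bonds on opposite sides are cut: C2-C7 breaks and N4-C9 breaks. The two ring bonds that remain do not stay single: C7-C9 rises to a double bond, and C2-N4 rises to a double bond as well. One molecule becomes two.

Now the question of a number. We look for reactions in which the same bonds change. By what are they grouped, and how many are there?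

The members of the class share this much: C2-C7 and N4-C9 break, and C7-C9 and C2-N4 change their bond order, from one reactant molecule, in the RGD1 data set, computed anew at B3LYP-D3(BJ)/def2-SVP. Nothing else is shared by rule. The numbers of the class are counted over the 40 reactions of this class from the RGD1 data set that we have computed anew, each with a path of our own that joins its two ends.

Before you lean on such a group, ask how well it foretells its own members. For the convention, energies are given in electronic energy at ωB97M-V/def2-TZVP//B3LYP-D3(BJ)/def2-SVP in the gas phase, unless something else is named, and a barrier is counted from the minimum at the reactant end of the path. The test over the group ends with a mean absolute error of 11.5 kcal/mol for the card's own estimate of the barrier in electronic energy (the median of the other members), each member left out in turn. Keep that figure beside whatever comes next.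

Where does the group sit? Its middle is a median barrier of the class of 51.0 kcal/mol in electronic energy above the minimum at the reactant end of the path, and toward the bottom of the spread stands a 10th-percentile barrier of the class of 37.8 kcal/mol. The median is the anchor; it is not this reaction's barrier.

What does this make for our molecule? Here the class card's estimate of 50.1 kcal/mol for the barrier in electronic energy above the minimum at the reactant end of the path at ωB97M-V/def2-TZVP//B3LYP-D3(BJ)/def2-SVP in the gas phase, made without this reaction, came out 2.7 kcal/mol too low.

That clause already points to the reaction's own result. For this ring opening the calculation finds a 52.8 kcal/mol barrier in electronic energy above the minimum at the reactant end of the path at ωB97M-V/def2-TZVP//B3LYP-D3(BJ)/def2-SVP in the gas phase. The two fragments end at a reaction energy of 24.7 kcal/mol in electronic energy between the minima at the two ends of the path at ωB97M-V/def2-TZVP//B3LYP-D3(BJ)/def2-SVP in the gas phase, which you can set beside a median reaction energy of the class of 22.0 kcal/mol in electronic energy.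

The same game can be played with the geometry. How long are the two breaking bonds at the saddle point? The group shows a median C2-C7 length of 1.87 Å at the transition states of the class and a 10th-percentile C2-C7 length of 1.69 Å, and for the other bond a 90th-percentile N4-C9 length of 2.51 Å. For C2-C7, the class card's estimate of 1.85 Å for C2-C7 at the transition state, made without this reaction, came out 0.89 Å too short. For N4-C9, the class card's estimate of 2.26 Å for N4-C9 at the transition state, made without this reaction, came out 0.62 Å too long. The optimised saddle point of this reaction has lengths of 2.74 Å for C2-C7 and 1.64 Å for N4-C9 at the transition state.

Which of the two cuts has come further there? A note on the yardstick: the bond orders are of Wiberg's kind, in the IAO basis, at B3LYP-D3(BJ)/def2-SVP. By that yardstick, at the transition state, N4-C9 is less advanced than C2-C7, and along the path the saddle point is late.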